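`C/[N+:5]([CH2-:3])=[CH:1]/[C:4](C)=[O:8].C[C:10]#[CH:9]`

Question: C1-C10 and C3-C9 are the bonds to account for in `C/[N+:5]([CH2-:3])=[CH:1]/[C:4](C)=[O:8].C[C:10]#[CH:9]>>C[N:5]1[CH2:3][CH:9]=[C:10](C)[C@H:1]1[C:4](C)=[O:8]`: how do they arise, and what sits at the atoms they join?

The step drawn here, read from left to right, is a 1,3-dipolar cycloaddition of an azomethine ylide to an alkyne.

C1-C10 and C3-C9 both form, and no bond breaks as drawn. The ylide is a chain of three atoms: C1, N5 and C3. N5 carries a methyl group and the positive formal charge and is double-bonded to C1, while C3 is a methylene carbon with the negative formal charge. C1 carries one hydrogen and an acetyl group, whose carbonyl carbon is C4 and whose oxygen is O8. The alkyne is propyne: C9 is its end carbon with one hydrogen, and C10 carries the methyl group. In the product, C10 with its methyl group stands beside C1 with its acetyl group, and C9 with its hydrogen stands beside C3. C10-C9 drops from a triple to a double bond. The product ring is five-membered, and N5 in it is a neutral amine nitrogen with three single bonds. C1 is a stereocentre, drawn with one configuration.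

The zero of every barrier is the separated molecules; no structure was relaxed in a solvent model: each such model acts on the gas-phase geometries as they are; the level is B3LYP-D3(BJ)/def2-SVP throughout, and the kind of energy is electronic. In the gas phase this step's barrier is 4.4 kcal/mol; in a conductor-like polarizable continuum model of acetonitrile it is 7.2 kcal/mol, a shift of +2.8 kcal/mol with the change of medium. With 142 steps of this class counted, this change of medium moves the barrier by +2.6 kcal/mol in the median; +1.8 kcal/mol to +3.2 kcal/mol covers eight of ten steps; this step belongs to those counted and lies within that span. Should a further step of the class come up, add 2.6 kcal/mol to the value in the gas phase, and the result estimates that step's barrier in the conductor-like model of acetonitrile, in most cases within 0.8 kcal/mol (so far does the span reach from its median); the margin is on the shift alone, not on how true the continuum model is. For the step at hand, 4.4 kcal/mol plus 2.6 kcal/mol gives 7.0 kcal/mol; the calculation in the conductor-like model of acetonitrile gives 7.2 kcal/mol; the gap, 0.2 kcal/mol, lies inside the margin; without the 2.6 kcal/mol of the rule the gap is 2.8 kcal/mol.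

How often such an estimate holds was counted on some computed cases of the class; for further cases it may hold less often.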